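Start with the bonds in this reaction, `CCO[C:3]1=[CH:11][CH2:10][CH2:13][CH:4]=[C:2]1C.Cl[C:6]#[CH:12]>>CCO[c:3]1[cH:11][cH:10][cH:13][cH:4][c:2]1C.Cl[CH:6]=[CH2:12]`: H10-C12 and H13-C6 have to form, and H10-C10 and C13-H13 have to break. The step drawn here, read from left to right, is a transfer of two hydrogens from a cyclohexadiene to an alkyne, drawn as one step.

What do you see on the left? A ring of six carbons, with an ethoxy group on C3, a methyl group on C2, and double bonds drawn at C3-C11 and C4-C2. H10 is bonded to C10 and H13 to C13, and these two ring carbons are neighbours. The partner has chlorine on C6 and a hydrogen on C12, and C12-C6 is drawn triple. On the right, the same six carbons form a benzene ring, and C12-C6 is drawn double, with the former H10 now on C12 and the former H13 on C6.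

So what is open? How high is the barrier, how far apart do the levels place it, and what happens to the reaction energy? The saddle point and the minima on both sides were optimised at B3LYP-D3(BJ)/def2-SVP, and each other level is a single point on those geometries. The level is B3LYP-D3(BJ)/def2-SVP in the gas phase, the energies are given in electronic energy and a barrier is counted from the separated molecules, unless something else is named.

Where does the geometry's own level put the barrier? The calculation arrives at a barrier that comes to 22.2 kcal/mol in electronic energy above the separated molecules at B3LYP-D3(BJ)/def2-SVP in the gas phase. Now take the single points in turn. The opening one yields a barrier that comes to 27.4 kcal/mol in electronic energy above the separated molecules at B3LYP/def2-SVP//B3LYP-D3(BJ)/def2-SVP in the gas phase. With a change of functional you get a barrier that comes to 20.0 kcal/mol in electronic energy above the separated molecules at PBE0-D3(BJ)/def2-SVP//B3LYP-D3(BJ)/def2-SVP in the gas phase. A change of basis set on top of that brings a barrier that comes to 22.7 kcal/mol in electronic energy above the separated molecules at PBE0-D3(BJ)/def2-TZVP//B3LYP-D3(BJ)/def2-SVP in the gas phase.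

And the reaction energy? The geometry's own level yields a reaction energy that comes to -60.0 kcal/mol in electronic energy between the separate, relaxed molecules of the two sides at B3LYP-D3(BJ)/def2-SVP in the gas phase. The opening single point gives a reaction energy that comes to -60.0 kcal/mol in electronic energy between the separate, relaxed molecules of the two sides at B3LYP/def2-SVP//B3LYP-D3(BJ)/def2-SVP in the gas phase. The next in line has a reaction energy that comes to -59.9 kcal/mol in electronic energy between the separate, relaxed molecules of the two sides at PBE0-D3(BJ)/def2-SVP//B3LYP-D3(BJ)/def2-SVP in the gas phase. The remaining one comes out with a reaction energy that comes to -58.8 kcal/mol in electronic energy between the separate, relaxed molecules of the two sides at PBE0-D3(BJ)/def2-TZVP//B3LYP-D3(BJ)/def2-SVP in the gas phase.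

Now go back to the barriers, and hold each single point against the geometry's own level, in the same order as before. Here is the opening one. Set against B3LYP-D3(BJ)/def2-SVP, B3LYP/def2-SVP//B3LYP-D3(BJ)/def2-SVP raises the barrier, counted from the separated molecules, by 5.2 kcal/mol; both barriers are in electronic energy in the gas phase. What about the next? Set against B3LYP-D3(BJ)/def2-SVP, PBE0-D3(BJ)/def2-SVP//B3LYP-D3(BJ)/def2-SVP lowers the barrier, counted from the separated molecules, by 2.2 kcal/mol; both barriers are in electronic energy in the gas phase. And the remaining one? Set against B3LYP-D3(BJ)/def2-SVP, PBE0-D3(BJ)/def2-TZVP//B3LYP-D3(BJ)/def2-SVP moves the barrier, counted from the separated molecules, by 0.5 kcal/mol: the two values count as about the same; both barriers are in electronic energy in the gas phase. Outside that comparison, ωB97M-V/def2-TZVP, which benchmarks usually find more accurate, gives this step a barrier of 33.1 kcal/mol and a reaction energy of -55.8 kcal/mol on the same geometries.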